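`Cl[C:5]#[N+:7][O-:9].CO[C:8]1=[CH:6]CCC1=O`

Two bonds have to be made: C5-C8 forms and O9-C6 forms. No bond breaks outright. I start from that and look at what I have.

One molecule is `Cl[C:5]#[N+:7][O-:9]`. It is a chain of three reacting atoms, C5, N7 and O9, with a chlorine on C5. N7 carries the formal positive charge and O9 the formal negative one. The other molecule is `CO[C:8]1=[CH:6]CCC1=O`. It is a five-membered carbon ring with a ketone in it. C8 bears the methoxy group and sits next to the carbonyl carbon. C6 bears one hydrogen and is drawn with a double bond to C8.

Now the product, `CO[C@:8]12C(=O)CC[C@H:6]1[O:9][N:7]=[C:5]2Cl`. C5 is joined to C8 and O9 is joined to C6, so a second five-membered ring is fused onto the carbon ring. C5-N7 drops to a double bond. C8-C6 drops to a single bond. The chlorine stays on C5, the methoxy group stays on C8. The formal charges on N7 and O9 are gone.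

I count the atoms that take part: C5, N7, O9, C6, C8. At the transition state the reacting atoms form a ring of five atoms.

What is open? How many stages does the path have? Where on it does the transition state lie? How long are the two new bonds there, and how high is the top? Where does the energy end up once the ring is closed?

I need conventions before any number. For the energies: unless something else is named, an energy here is an electronic energy at B3LYP-D3(BJ)/def2-SVP in the gas phase, and a barrier is counted from the complex of the two partners. For the bonds: by bond order is meant the Wiberg bond order in the IAO basis, by charge the IAO charge.

The number of stages comes before anything else, and in the calculation the path runs in one stage. I accept that and walk along it.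

I stop at a point on the reactant side and look at the two gaps, carbon to carbon and oxygen to carbon. There, 26% into the stretch of the path in which the bonds change, the electronic energy at B3LYP-D3(BJ)/def2-SVP in the gas phase stands at 14.0 kcal/mol above the complex of the two partners; C5-C8 is 2.32 Å long (bond order 0.18), O9-C6 is 2.32 Å long (0.18).

Next I want the top itself. By the computed path, the transition state lies at 32% of the stretch of the path in which the bonds change. I look at the same two contacts at that place: 32% into the stretch of the path in which the bonds change, the electronic energy at B3LYP-D3(BJ)/def2-SVP in the gas phase stands at 14.4 kcal/mol above the complex of the two partners; C5-C8 is 2.25 Å long (bond order 0.24), O9-C6 is 2.26 Å long (0.25). As a verdict on its position, judged by how far the bond changes have come, the transition state is early.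

The height is then fixed. The optimised saddle point gives a barrier of 14.4 kcal/mol in electronic energy above the complex of the two partners at B3LYP-D3(BJ)/def2-SVP in the gas phase. A single-point energy on the same geometry gives a barrier of 17.5 kcal/mol in electronic energy above the complex of the two partners at ωB97M-V/def2-TZVP//B3LYP-D3(BJ)/def2-SVP in the gas phase.

How do the two new bonds stand against each other along the way? For the carbon-carbon contact, C5-C8 is half changed at 52% of the stretch of the path in which the bonds change. For the oxygen-carbon contact, O9-C6 is half changed at 52% of that stretch.

What remains is the product end. I look at the two bonds of the new ring and at the energy there: 100% into the stretch of the path in which the bonds change, the electronic energy at B3LYP-D3(BJ)/def2-SVP in the gas phase stands at 27.4 kcal/mol below the complex of the two partners; C5-C8 is 1.59 Å long (bond order 0.88), O9-C6 is 1.55 Å long (0.87).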